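`COC(=O)[C:7]1=[CH:3][CH:5]=[CH:2][CH2:6][S:1]1>>COC(=O)[C:7](/[CH:3]=[CH:5]\[CH:2]=[CH2:6])=[S:1]`

`CC(=O)c1ccc([C:7]2=[CH:3][CH:5]=[CH:2][CH2:6][S:1]2)cc1>>CC(=O)c1ccc([C:7](/[CH:3]=[CH:5]\[CH:2]=[CH2:6])=[S:1])cc1`

As drawn, from left to right, either reaction is a six-electron ring opening of a 2H-thiopyran, in which the bond from sulfur to the saturated ring carbon breaks, to an open-chain thiocarbonyl compound with a cis middle double bond.

The methoxycarbonyl member and the 4-acetylphenyl member share one ring of six atoms: a sulfur atom and five carbon atoms. Read round from sulfur, its atoms are S1, C7, C3, C5, C2 and C6. A double bond joins C7 to C3, and another joins C5 to C2; C6 is the saturated ring carbon, bonded to S1 and C2. The bond changes are the same in both members. The S1-C6 bond breaks, and the ring opens. In the same step, C3-C7 drops to a single bond, and C2-C5 drops to a single bond. S1-C7 rises to a double bond, C5-C3 rises to a double bond, and C6-C2 rises to a double bond. The two members differ in the one group on C7, the ring carbon bonded to S1 and C3. C7 is thus an atom of the changing bonds S1-C7 and C3-C7, and it stands next to S1, the atom that loses its bond to C6. In the methoxycarbonyl member, the carbonyl carbon of the ester group is bonded directly to C7. In the 4-acetylphenyl member, a benzene ring is bonded to C7, and its acetyl group stands para to that bond, further off. Each product is an open chain with the thiocarbonyl group S1-C7 at one end and the methylene carbon C6 at the other; C7 keeps its group.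

Both members' barriers are counted from the reactant at its lowest located minimum; gaps of 1.0 kcal/mol or less are left uncalled; every barrier below is computed at B3LYP-D3(BJ)/def2-SVP in the gas phase; both kinds of energy rest on the geometries computed at B3LYP-D3(BJ)/def2-SVP, and the harmonic frequencies are computed there too; the zero-point-corrected energy is the electronic energy plus the zero-point energy of the harmonic vibrations.

The methoxycarbonyl member comes to a barrier of 28.5 kcal/mol in electronic energy, the 4-acetylphenyl member to one of 26.9 kcal/mol: the two lie 1.6 kcal/mol apart, and the 4-acetylphenyl member has the lower barrier.

In the zero-point-corrected energy one finds a barrier of 27.1 kcal/mol for the methoxycarbonyl member and of 25.5 kcal/mol for the 4-acetylphenyl member; the gap is 1.6 kcal/mol, and the lower barrier is the 4-acetylphenyl member's.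

The barriers move by -1.4 kcal/mol for the methoxycarbonyl member and by -1.4 kcal/mol for the 4-acetylphenyl member between electronic energy and the zero-point-corrected energy; the gap, the 4-acetylphenyl member's barrier less the methoxycarbonyl member's, stays at -1.6 kcal/mol: unchanged to the tenth.

For the 263 pairs counted in this class, which 242 reactions make up, a barrier's move has a median size of 1.3 kcal/mol, a gap's move one of 0.1 kcal/mol, and eight of ten gaps move by no more than 0.2 kcal/mol; where the gap is called in electronic energy, in 160 pairs, the order holds in the zero-point-corrected energy in 158, turns in none and is too close to call in 2; the count takes in this pair too.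

For a further pair of this class, the estimate of the gap in the zero-point-corrected energy is the gap in electronic energy, to within 0.2 kcal/mol in eight cases of ten; a barrier by itself moves by 1.3 kcal/mol in the median, at least twice as far as a gap (0.1 kcal/mol); how true the harmonic treatment is lies outside these numbers.

Here the gap moves by 0.0 kcal/mol, which is within the allowance of 0.2 kcal/mol; the order of the two holds, with the 4-acetylphenyl member the lower in electronic energy as in the zero-point-corrected energy.

How often such an estimate holds was counted on some computed cases of the class; for further cases it may hold less often.

Outside that comparison, on the same geometries, the more reliable ωB97M-V/def2-TZVP gives electronic barriers of 35.8 kcal/mol for the methoxycarbonyl member and 33.9 kcal/mol for the 4-acetylphenyl member.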